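In the reaction `C[C:2](=[O:9])[C:8](C1CCC1)=[C:6]=[O:1].[CH:7]#[CH:3]>>C[c:2]1[o:9][cH:7][cH:3][c:6](=[O:1])[c:8]1C1CCC1`, the ketene carbon C6 carries O1 and sits next to C8, which bears a cyclobutyl group. C8 is bonded to C2, which bears a methyl group and the carbonyl oxygen O9. The two alkyne carbons, C7 and C3, carry hydrogen and no other group. Two bonds form, O9-C7 and C6-C3. The ring of the product has six atoms.

As drawn, from left to right, this step is a [4+2] cycloaddition of an alpha-oxoketene with an alkyne to a 4H-pyran-4-one.

From these structures one would expect two opposing influences on the barrier. The forecaster reasoned that C6 would be strongly electrophilic and that the new bond would form with little distortion. The forecaster reasoned that acetylene would push no electron density toward C6, so the barrier should not be low. The forecaster judged that the groups on C8 and C2 would raise the barrier only slightly. On the overall energy change, the forecaster reasoned that the two pi bonds consumed would be weak beside the sigma bonds gained. Loss of the high-energy cumulene should add to the energy released. One would therefore expect a strongly downhill reaction.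

For the discussion of this saddle point, barriers are counted from the separated molecules; unless something else is named they are given in electronic energy, in the gas phase, at ωB97M-V/def2-TZVP//B3LYP-D3(BJ)/def2-SVP. The calculation finds a barrier in electronic energy above the separated molecules at ωB97M-V/def2-TZVP//B3LYP-D3(BJ)/def2-SVP in the gas phase that comes to 24.9 kcal/mol. As to the height of this climb, the blind forecast of 28.0 kcal/mol for the barrier in electronic energy above the separated molecules at ωB97M-V/def2-TZVP//B3LYP-D3(BJ)/def2-SVP in the gas phase came out 3.1 kcal/mol too high.

The same saddle point can be quoted in other kinds of energy. With zero-point energy included, the step has a barrier in electronic energy with zero-point energy above the separated molecules at ωB97M-V/def2-TZVP//B3LYP-D3(BJ)/def2-SVP in the gas phase that comes to 26.0 kcal/mol. In enthalpy, the step has a barrier in enthalpy above the separated molecules at ωB97M-V/def2-TZVP//B3LYP-D3(BJ)/def2-SVP in the gas phase that comes to 25.0 kcal/mol. The harmonic treatment of free energy yields a barrier in free energy (harmonic, 1 atm) above the separated molecules at ωB97M-V/def2-TZVP//B3LYP-D3(BJ)/def2-SVP in the gas phase that comes to 36.2 kcal/mol. Treating the low modes after Grimme yields a barrier in free energy (low modes after Grimme, 1 atm) above the separated molecules at ωB97M-V/def2-TZVP//B3LYP-D3(BJ)/def2-SVP in the gas phase that comes to 36.4 kcal/mol.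

For a dissolved species, the standard state of a free energy is a fixed reference concentration, the molar one, in place of a fixed reference pressure. The harmonic treatment at that standard state yields a barrier in free energy (harmonic, 1 M) above the separated molecules at ωB97M-V/def2-TZVP//B3LYP-D3(BJ)/def2-SVP in the gas phase that comes to 34.3 kcal/mol. The low modes after Grimme at that standard state yield a barrier in free energy (low modes after Grimme, 1 M) above the separated molecules at ωB97M-V/def2-TZVP//B3LYP-D3(BJ)/def2-SVP in the gas phase that comes to 34.6 kcal/mol.

The path ends with a -55.4 kcal/mol reaction energy in electronic energy between the minima at the two ends of the path at ωB97M-V/def2-TZVP//B3LYP-D3(BJ)/def2-SVP in the gas phase. It also carries a -61.9 kcal/mol reaction energy in electronic energy between the minima at the two ends of the path at B3LYP-D3(BJ)/def2-SVP in the gas phase. The step has a -58.1 kcal/mol reaction energy in electronic energy between the separate, relaxed molecules of the two sides at ωB97M-V/def2-TZVP//B3LYP-D3(BJ)/def2-SVP in the gas phase. The blind forecast of -62.0 kcal/mol for the reaction energy in electronic energy between the separate, relaxed molecules of the two sides at ωB97M-V/def2-TZVP//B3LYP-D3(BJ)/def2-SVP in the gas phase came out 3.9 kcal/mol too low.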